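Two bonds form and two break in `Br[c:6]1nc[cH:9][n:2][n:1]1.Clc1ccccc1C[C:7]#[CH:8]>>Clc1ccccc1C[c:7]1[cH:9]cn[c:6](Br)[cH:8]1.[N:2]#[N:1]`: C6-C8 forms, C9-C7 forms, C6-N1 breaks and N2-C9 breaks. C6 carries the bromine, and it keeps it in the product. C7 carries the methylene group that links it to the chlorophenyl ring, and C8 carries a hydrogen. N1 and N2 leave as `N#N`. The ring that carries the bromine has six members in the reactant and six in the product.

The step drawn here, read from left to right, is a Diels-Alder reaction of a triazine or pyridazine with an alkyne in which dinitrogen leaves in the same kinetic step. From the saddle point the path followed at this level leads down to the aromatic ring and dinitrogen and passes the bicyclic adduct's geometry without stopping at a minimum.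

How high is the barrier of this step, and what does that number depend on? Which kind of energy is quoted, and where does the count begin?

What follows is electronic energy at ωB97M-V/def2-TZVP on geometries from B3LYP-D3(BJ)/def2-SVP in the gas phase, with each barrier counted from the separated molecules, wherever nothing else is named. The calculation gives the saddle point a barrier of 22.2 kcal/mol in electronic energy above the separated molecules at ωB97M-V/def2-TZVP//B3LYP-D3(BJ)/def2-SVP in the gas phase.

What happens to that figure when the kind of energy changes? The next kind in the sequence brings a barrier of 23.1 kcal/mol in electronic energy with zero-point energy above the separated molecules at ωB97M-V/def2-TZVP//B3LYP-D3(BJ)/def2-SVP in the gas phase. For the enthalpy there is a barrier of 22.6 kcal/mol in enthalpy above the separated molecules at ωB97M-V/def2-TZVP//B3LYP-D3(BJ)/def2-SVP in the gas phase.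

And the free energy? The harmonic treatment yields a barrier of 36.7 kcal/mol in free energy (harmonic, 1 atm) above the separated molecules at ωB97M-V/def2-TZVP//B3LYP-D3(BJ)/def2-SVP in the gas phase. A different treatment of the low modes yields a barrier of 37.8 kcal/mol in free energy (low modes after Grimme, 1 atm) above the separated molecules at ωB97M-V/def2-TZVP//B3LYP-D3(BJ)/def2-SVP in the gas phase.

One choice remains open here. The standard state of a free energy for dissolved molecules is the fixed concentration at which each species is counted, in place of a fixed gas pressure. On that reference the harmonic treatment carries a barrier of 34.8 kcal/mol in free energy (harmonic, 1 M) above the separated molecules at ωB97M-V/def2-TZVP//B3LYP-D3(BJ)/def2-SVP in the gas phase. The low-mode treatment on the same reference has a barrier of 36.0 kcal/mol in free energy (low modes after Grimme, 1 M) above the separated molecules at ωB97M-V/def2-TZVP//B3LYP-D3(BJ)/def2-SVP in the gas phase.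

From where is the barrier counted? Every count so far has started at the separated molecules. The two partners also form a complex, and this offers a second zero. Counted from it, the saddle point has a barrier of 30.3 kcal/mol in electronic energy above the complex of the two partners at ωB97M-V/def2-TZVP//B3LYP-D3(BJ)/def2-SVP in the gas phase. The free energy from this zero shows a barrier of 31.9 kcal/mol in free energy (low modes after Grimme, 1 atm) above the complex of the two partners at ωB97M-V/def2-TZVP//B3LYP-D3(BJ)/def2-SVP in the gas phase.

How far apart do the two zeros lie? Counted from the complex of the two partners the barrier in electronic energy at B3LYP-D3(BJ)/def2-SVP in the gas phase is 11.3 kcal/mol higher than counted from the separated molecules. One caution: in a basis of this size each partner borrows the other's basis functions once the two are close, which lowers the complex and the transition state by a few kcal/mol against the separated molecules (basis-set superposition).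

Where does the step lead? The calculation finds a -97.7 kcal/mol reaction energy in electronic energy between the minima at the two ends of the path at ωB97M-V/def2-TZVP//B3LYP-D3(BJ)/def2-SVP in the gas phase. The geometry optimisation has a -94.6 kcal/mol reaction energy in electronic energy between the minima at the two ends of the path at B3LYP-D3(BJ)/def2-SVP in the gas phase.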